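Which groups sit on the reacting atoms? The left side holds two molecules, `C[CH:8]=[N+:1]=[N-:4]` and `C/[N:2]=[CH:7]/CC(F)(F)F`. In the first, a methyl group and a hydrogen sit on C8, the carbon end of the diazo unit; N1 carries the formal positive charge and N4 the formal negative one. In the second, a methyl group sits on N2, while C7 carries a hydrogen and a methylene group bearing the trifluoromethyl group. The methyl group and that methylene group are drawn on opposite sides of the C7-N2 double bond.

What stands on the right side? A single molecule, `C[C@H:8]1[N:1]=[N:4][N:2](C)[C@H:7]1CC(F)(F)F`.

As drawn, from left to right, this step is a 1,3-dipolar cycloaddition of a diazo compound to an imine.

Which atoms make up the ring of the product? The ring has five members: three atoms come from the diazo compound, namely C8, N1 and N4, and two from the imine, namely C7 and N2.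

Which bonds are new? Two bonds form. C8-C7 joins the two carbons, and N4-N2 joins the end nitrogen of the diazo unit to the imine nitrogen.

Which bonds are gone as drawn? C8-N1 drops to a single bond, and C7-N2 drops to a single bond.

What has become of the charges and the reacting carbons? The product carries no formal charges, and C8 and C7 are stereocentres, each drawn with a defined configuration.

A single level serves throughout, B3LYP-D3(BJ)/def2-SVP in the gas phase, for geometries and harmonic frequencies too; both reaction energies are differences between the separate, relaxed molecules of the two sides, product side less reactant side; throughout this class two molecules become one; each species counts as an ideal gas at 1 atm, 298.15 K.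

The electronic reaction energy of this step, -28.3 kcal/mol, becomes -8.5 kcal/mol in free energy: the correction amounts to +19.8 kcal/mol.

By itself the entropy term is +15.9 kcal/mol: of two molecules' translation and rotation only one molecule's is left in the product; the remaining +3.9 kcal/mol of the correction comes from zero-point energy and thermal enthalpy.

Over 22,021 computed steps of every class in which two molecules become one (up to 28 non-hydrogen atoms), the corrections have their median at +18.1 kcal/mol; +16.1 kcal/mol to +19.7 kcal/mol holds four in five; for a similar step of a class not counted here: add 18.1 kcal/mol to its electronic reaction energy; margin 2.0 kcal/mol. That margin comes from the classes counted, most of them cycloadditions, and does not hold for every class: many steps that join two molecules add only about 15 kcal/mol.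

In this class by itself 68 steps are counted: a median correction of +18.6 kcal/mol, with four in five from +17.5 kcal/mol to +19.5 kcal/mol; this step lies over that range.

For a further step of the class: add 18.6 kcal/mol to its electronic reaction energy to obtain the one in free energy; margin 1.1 kcal/mol (how far that range reaches from its median); both margins are on the correction between the two kinds of energy, neither on the level's own error.

On this step, by the count of molecules alone, -28.3 kcal/mol plus 18.1 kcal/mol gives -10.2 kcal/mol, 1.7 kcal/mol from the computed -8.5 kcal/mol: inside the count's margin of 2.0 kcal/mol.

The class's rule, worked likewise: -28.3 kcal/mol plus 18.6 kcal/mol gives -9.7 kcal/mol, 1.2 kcal/mol from the computed -8.5 kcal/mol, outside the class's margin of 1.1 kcal/mol; the nearer estimate is the class's.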